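The forecaster reasoned from `c1(cc(C)c(c(C)c1)Cc1ccc(c(c1)C(C)C)O)OCC(=O)OC1(C[N:7](C1)CCC[CH2:4][Br:9])C(F)(F)F>>[CH2:4]1CCC[N+:7]12CC(C2)(OC(COc1cc(C)c(Cc2cc(c(cc2)O)C(C)C)c(c1)C)=O)C(F)(F)F.[Br-:9]` that N7 would attack C4 on the side opposite the bromine. The reaction is a cyclisation in which an amine drives out bromide from its own chain. In the reactant, N7 is a member of a four-membered ring, and C4 is the bromine-bearing carbon of a four-carbon chain on N7. In the product, N7 belongs to that four-membered ring and to a new five-membered ring and carries a formal positive charge, with bromide as the separate anion. The bond N7-C4 forms and C4-Br9 breaks.

The forecaster reasoned that a neutral molecule would separate into an ion pair here. It argued that in the gas phase only the mutual attraction of the ions and any polar groups of the molecule could stabilise the developing charges. The forecaster expected a late transition state, with the bromide carrying a large share of a negative charge. The tether should help, since few rotors of the chain would freeze and the free energy penalty should be small. The short chain should prevent a perfectly linear approach, and that should cost some orbital overlap. The forecaster judged the nitrogen a modest nucleophile, since its lone pair would have increased s character in the four-membered ring. The trifluoromethyl group and the acyloxy oxygen should pull density through that ring, and this should destabilise the positive charge building on N7. Polarisable alkyl groups and charge delocalisation over the large molecule should offset some of this. The forecaster inferred a definite barrier from these arguments. It pictured C4-Br9 strongly stretched and N7-C4 fairly advanced at the saddle point.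

The neural network potential OrbMol v2 produced coordinates and energies. Throughout, the zero is the reactant-side minimum, in gas-phase free energy (298 K and 1 atm, low modes treated after Grimme). For closing the ring, the computation yields a barrier of 24.8 kcal/mol. The blind guess of 26.0 kcal/mol for the barrier lies 1.2 kcal/mol over the calculated value. The step as a whole has a -0.1 kcal/mol reaction energy, between the two end minima, the products staying together as an ion pair. The barrier belongs to a single starting conformer.

The bond orders are Wiberg's, by GFN2-xTB. The transition state shows N7-C4 with a bond order of 0.32 at the saddle point beside C4-Br9 with a bond order of 0.56. The optimised reactant has C4-Br9 of length 1.96 Å in the path's first minimum, and the saddle point has a C4-Br9 distance of 2.51 Å in the transition state. The guess of 2.50 Å for C4-Br9 is 0.01 Å shorter than the calculated value. The product has N7-C4 of length 1.51 Å in the path's last minimum, and the saddle point has N7-C4 of length 2.00 Å in the transition state. The forecast of 2.10 Å for N7-C4 is 0.10 Å longer than the calculated value. The potential stands in for ωB97M-V/def2-TZVPD.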